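The imine `C/[N:3]=[CH:1]/CC(F)F` carries a methyl group on N3 and, on C1, one hydrogen and a difluoroethyl group whose two fluorines stand on the carbon one removed from the methylene next to C1. The diazo compound `[CH2:8]=[N+:9]=[N-:4]` has two hydrogens on C8, which is bonded to N9; N9 bears the positive formal charge and the terminal nitrogen N4 the negative one. These two molecules give `C[N:3]1[N:4]=[N:9][CH2:8][C@H:1]1CC(F)F`. The step drawn here, read from left to right, is a 1,3-dipolar cycloaddition of a diazo compound to an imine. Two new bonds form, C8-C1 between the two carbons and N4-N3 between the two nitrogens. C8-N9 drops to a single bond, and C1-N3 drops to a single bond. N3 then has three single bonds, to its methyl carbon, to C1 and to N4. The product is drawn without formal charges, and its five-membered ring runs N3, N4, N9, C8, C1. C1 is a stereocentre in the product as drawn. As its zero a barrier has the separated molecules; the geometries are those optimised in the gas phase, and a solvent model enters by single-point energies on them; the barriers told here are electronic energies, all at B3LYP-D3(BJ)/def2-SVP. For this step the calculation gives a barrier of 14.4 kcal/mol in a conductor-like polarizable continuum model of acetonitrile and of 13.2 kcal/mol in the SMD (solvation model based on density) continuum model of acetonitrile; the shift with the change of model is -1.2 kcal/mol. Looking at all 65 counted steps of this class, eight of ten shifts lie from -1.5 kcal/mol to -0.4 kcal/mol, around a median of -0.9 kcal/mol; this step belongs to those counted and lies within that span. With a further step of the class in view, to get the barrier in the SMD model of acetonitrile, take 0.9 kcal/mol off the one in the conductor-like model of acetonitrile; the margin that goes with the estimate is 0.6 kcal/mol (so far does the span reach from its median); that margin is on the change of model alone; more than half of the median shift is margin here (0.6 kcal/mol of 0.9 kcal/mol): the direction carries to a further step, the size much less so. On the present step 14.4 kcal/mol less 0.9 kcal/mol comes out at 13.5 kcal/mol; computed in the SMD model of acetonitrile, the barrier is 13.2 kcal/mol; the gap, 0.3 kcal/mol, lies inside the margin; had nothing been taken off, 1.2 kcal/mol would lie between the two.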